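Notes to self on this fragmentation, starting from the drawing. The reactant is `C=[C:3](/[N:9]=[CH:6]\[NH2:4])[C:2](C)=O`. C3 is an alkene carbon that carries a terminal methylene group, the acetyl group through its carbonyl carbon C2, and the nitrogen N9. From N9 the chain runs on to C6, which bears one hydrogen, and then to the amino nitrogen N4, which holds H4. Counting H4, N4, C6, N9, C3 and C2 gives six atoms, and the reacting atoms form a ring of six at the transition state.

What has to happen, read from the products `C[CH:2]=O` and `[H]/[N:4]=[CH:6]/[N:9]=[C:3]=C`: C2-H4 forms. N4-H4 breaks. C2-C3 breaks. In the chain, N4-C6 rises to a double bond, C6-N9 drops to a single bond, and C3-N9 rises to a double bond. The acetyl unit leaves as the aldehyde, and C3 ends up with a double bond on each side.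

Now the blind forecast, made from the structures alone. The forecaster reasoned that the products would lie above the reactant, since the new cumulated unit should be costly and the acetyl group should give up its conjugation with the alkene. From that it expected a transition state that should look like the separating fragments. The forecaster argued that the hydrogen on nitrogen would be protic while the carbonyl carbon would prefer a hydride-like partner, so the transfer should be poorly matched. It therefore expected the carbon-carbon bond to stretch ahead of the hydrogen transfer, and it expected a path through a single saddle that would show two recognisable stages. The forecaster concluded that the costly products and the mismatched transfer should give a high barrier.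

Conventions, fixed once for everything below: what follows is electronic energy at B3LYP-D3(BJ)/def2-SVP in the gas phase wherever nothing else is named, with each barrier counted from the minimum at the reactant end of the path. Also, the bond orders are of Wiberg's kind, in the IAO basis.

Walking the path from the reactant end. The thing to look at near the start is where H4 stands between N4 and C2, and what C2-C3 is doing: at 24% of the stretch of the path in which the bonds change the electronic energy at B3LYP-D3(BJ)/def2-SVP in the gas phase is 38.5 kcal/mol above the minimum at the reactant end of the path, with C2-H4 at 1.95 Å (bond order 0.04), N4-H4 at 1.01 Å (0.85), C2-C3 at 1.98 Å (0.68).

Next question: where does the top of the path sit? In the calculation the transition state comes at 53% of the stretch of the path in which the bonds change. The top of the path corresponds to a barrier in electronic energy above the minimum at the reactant end of the path at B3LYP-D3(BJ)/def2-SVP in the gas phase that comes to 69.3 kcal/mol. A single point on the same geometry yields a barrier in electronic energy above the minimum at the reactant end of the path at ωB97M-V/def2-TZVP//B3LYP-D3(BJ)/def2-SVP in the gas phase that comes to 73.5 kcal/mol. On the height, then, the blind forecast of 50.0 kcal/mol for the barrier in electronic energy above the minimum at the reactant end of the path at B3LYP-D3(BJ)/def2-SVP in the gas phase lies 19.3 kcal/mol under the calculated value. The blind forecast that the transition state would be late holds: judged by how far the bond changes have come, the transition state is late.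

How do the three bonds stand against each other? Each has its own midpoint on the path. For the carbon-carbon bond, C2-C3 reaches half of its change at 42% of the stretch of the path in which the bonds change. For the new bond to hydrogen, C2-H4 reaches half of its change at 52% of that stretch, and for the old one N4-H4 reaches half of its change at 51% of that stretch. One comparison at the saddle point is available: at the transition state, C2-H4 is less advanced than C2-C3. As to the sequence along the path, the blind forecast that C2-C3 would change before C2-H4 along the path has the numbers leaning in its favour: they put C2-C3 ahead, though not by enough on every measure for a firm call. Regarding the number of stages, the forecast that the path would run in two stages does not hold: along the path the bonds change in one stage.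

Finally the product end, where the check is whether H4 has settled on C2 and how the two fragments stand apart: at 98% of the stretch of the path in which the bonds change the electronic energy at B3LYP-D3(BJ)/def2-SVP in the gas phase is 49.8 kcal/mol above the minimum at the reactant end of the path, with C2-H4 at 1.11 Å (bond order 0.84), N4-H4 at 1.85 Å (0.06), C2-C3 at 2.63 Å (0.02).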